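What does the barrier do when three fluorine atoms on the aryl ring of an alkyne are traded for hydrogen? Begin with the reaction of the pentafluorophenyl member, and read it atom by atom: `[CH2:4]=[NH+:8][CH2-:7].Fc1c(F)c(F)c([C:5]#[CH:3])c(F)c1F>>Fc1c(F)c(F)c([C:5]2=[CH:3][CH2:4][NH:8][CH2:7]2)c(F)c1F`. The partner `[CH2:4]=[NH+:8][CH2-:7]` offers two carbon ends, C4 and C7, with N8 between them. The alkyne `[CH:3]#[C:5]c1c(F)c(F)c(F)c(F)c1F` offers C3 and C5. Two bonds form, C4-C3 and C7-C5, and C4-N8 drops to a single bond. What do you get? You get `Fc1c(F)c(F)c([C:5]2=[CH:3][CH2:4][NH:8][CH2:7]2)c(F)c1F`, with a ring of five atoms in which C3 and C5 are joined by a double bond.

Now make the one change. The alkyne becomes `[CH:3]#[C:5]c1cc(F)cc(F)c1`. Its aryl ring keeps fluorine at the two meta positions, and the two ortho positions and the para position carry hydrogen. Where does that group stand? It stands on C5, an atom that gains a bond in this step, and the partner stays as it was. So you have three questions to carry along. What happens to the barrier? What happens at the transition state? Where does the step end?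

Take the energy question to begin with. For this pair, energies are given in electronic energy at ωB97M-V/def2-TZVP//B3LYP-D3(BJ)/def2-SVP in the gas phase, unless something else is named, and a barrier is counted from the separated molecules. As for the barrier of the two members, from the pentafluorophenyl member to the 3,5-difluorophenyl member the barrier in electronic energy above the separated molecules at ωB97M-V/def2-TZVP//B3LYP-D3(BJ)/def2-SVP in the gas phase goes up by 1.6 kcal/mol, from -2.2 kcal/mol to -0.6 kcal/mol.

Next, go inside the transition states. Here the bond orders are of Wiberg's kind, in the IAO basis and the charges are IAO charges, at B3LYP-D3(BJ)/def2-SVP. In the calculation, the transition state is early in both members. Which bond should you ask about to begin with? Take C7-C5, at the carbon that holds the aryl group: how far has it come? Then take C4-C3, at the other end of the alkyne. And what charges sit on C4, C7 and C5? For these questions, the two members are about the same in the share of its change in bond order that C4-C3 has made, the share of its change in bond order that C7-C5 has made, the charge on C4, the charge on C7 and the charge on C5, all at the transition state.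

Turn now to C3, the alkyne carbon that carries a hydrogen. What charge does it hold? The calculation finds a charge of -0.20 e on C3 at the transition state of the pentafluorophenyl member, beside a charge of -0.22 e on C3 at the transition state of the 3,5-difluorophenyl member.

And the end of the step, with both rings in place? The reaction energy in electronic energy between the separate, relaxed molecules of the two sides at ωB97M-V/def2-TZVP//B3LYP-D3(BJ)/def2-SVP in the gas phase for the pentafluorophenyl member, -88.8 kcal/mol, and that for the 3,5-difluorophenyl member, -88.5 kcal/mol, are about the same.

One last look, at the barriers on the geometry's own level: the barrier in electronic energy above the separated molecules at B3LYP-D3(BJ)/def2-SVP in the gas phase for the 3,5-difluorophenyl member, -3.1 kcal/mol, is higher than that for the pentafluorophenyl member, -5.1 kcal/mol.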